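`[CH:4]#[CH:2].Brc1ccc(O[BH:5]Oc2ccc(Br)cc2)cc1>>Brc1ccc(O[B:5](Oc2ccc(Br)cc2)[CH:4]=[CH2:2])cc1`

`[CH:4]#[CH:2].C1CC1O[BH:5]OC1CC1>>C1CC1O[B:5](OC1CC1)[CH:4]=[CH2:2]`

Each of the two reactions drawn here, read from left to right, is a hydroboration of an alkyne by a free monomeric borane, boron and hydrogen adding to one side over four centres.

What stays the same in both is the alkyne and the reacting core. Acetylene, with C4 and C2 joined by a triple bond and one hydrogen on each carbon, is the partner in the 4-bromophenyl member and in the cyclopropyl member alike. The borane in each carries one hydrogen, H5, and two oxygens on boron B5. Two bonds form and one breaks, the same in both: C4-B5 forms, C2-H5 forms and B5-H5 breaks. C4-C2, drawn as a triple bond on the left, is drawn as a double bond on the right.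

The one thing changed is the group on the two oxygens, and each borane carries it twice. In the 4-bromophenyl member, each oxygen holds a benzene ring with a bromine on the ring carbon opposite the oxygen. In the cyclopropyl member, each oxygen holds a three-membered ring of carbons, joined through one ring carbon. Each group is bonded to an oxygen and that oxygen to B5, which leaves one atom between the group and the reacting boron. The products are vinylboronic esters, one with two 4-bromophenyl groups and one with two cyclopropyl groups. B5 keeps both oxygens and now holds C4, double-bonded to C2, and C2 is a methylene end carrying the former H5 and its original hydrogen.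

Both levels are asked on one set of geometries, optimised at B3LYP-D3(BJ)/def2-SVP; every barrier below is an electronic energy in the gas phase; the two barriers have one kind of zero: the separated molecules; gaps of 1.0 kcal/mol or less are left uncalled.

At M06-2X/def2-TZVP, the 4-bromophenyl member has a barrier of 25.3 kcal/mol and the cyclopropyl member one of 31.9 kcal/mol; between the two lies a gap of 6.6 kcal/mol, the 4-bromophenyl member being the lower.

The barriers at ωB97M-V/def2-TZVP are 24.7 kcal/mol for the 4-bromophenyl member and 31.6 kcal/mol for the cyclopropyl member: the 4-bromophenyl member has the lower one, by 6.9 kcal/mol.

Going from M06-2X/def2-TZVP to ωB97M-V/def2-TZVP, the barrier of the 4-bromophenyl member moves by -0.6 kcal/mol, that of the cyclopropyl member by -0.3 kcal/mol; with its sign, as the cyclopropyl member's barrier less the 4-bromophenyl member's, the gap reads +6.6 kcal/mol and then +6.9 kcal/mol: a move of 0.3 kcal/mol.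

With 44 pairs of 38 reactions of this class counted, by size, the median move is 0.3 kcal/mol for a barrier and 0.2 kcal/mol for a gap, and eight gaps of ten move by 0.4 kcal/mol or less; the order that is called at M06-2X/def2-TZVP, in 26 pairs, stands at ωB97M-V/def2-TZVP in 23, is turned round in none and is too close to call in 3; this pair is one of those counted.

When a further pair of the class is taken up, take the gap at M06-2X/def2-TZVP as the estimate of the gap at ωB97M-V/def2-TZVP, usually to within 0.4 kcal/mol; a barrier by itself moves by 0.3 kcal/mol in the median, more than a gap (0.2 kcal/mol) but less than twice as far; none of these numbers says how accurate either level is.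

Here the gap moves by 0.3 kcal/mol and so lies within the 0.4 kcal/mol that eight of ten keep; the 4-bromophenyl member has the lower barrier at M06-2X/def2-TZVP and at ωB97M-V/def2-TZVP alike: the order holds.

How often such an estimate holds was counted on some computed cases of the class; for further cases it may hold less often.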